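In `C[C:4]1=[CH:1][CH:6]=[CH:2]C1.C[N:5]=[O:3]>>C[C@@:4]12C[C@@H:2]([CH:6]=[CH:1]1)[N:5](C)[O:3]2`, a methyl group sits on C4, a methylene group joins C4 to C2, C2 bears one hydrogen, and a second methyl group sits on N5. The step drawn here, read from left to right, is a hetero-Diels-Alder reaction of a diene with a heterodienophile. The left side holds methylcyclopentadiene, `C[C:4]1=[CH:1][CH:6]=[CH:2]C1`, a five-membered carbon ring with two double bonds, and nitrosomethane, `C[N:5]=[O:3]`. The right side holds a single bicyclic molecule, `C[N:5]1[O:3][C@@:4]2(C)[CH:1]=[CH:6][C@@H:2]1C2`. C2-N5 forms and C4-O3 forms. C1-C4 drops to a single bond, C2-C6 drops to a single bond, N5-O3 drops to a single bond, and C6-C1 rises to a double bond. On the product side, C4 carries the methyl group, O3, C1 and the methylene group, while C2 carries its hydrogen, N5, C6 and the methylene group. A new six-membered ring runs through C4, C1, C6, C2, N5 and O3, and the methylene group bridges C2 and C4. Each reaction energy is taken between the separate, relaxed molecules of the two sides; the two levels differ in how the energy is computed, not in the structures: the geometries are those of B3LYP-D3(BJ)/def2-SVP; electronic energies in the gas phase are used throughout. From B3LYP/def2-SVP to B3LYP-D3(BJ)/def2-SVP this step's reaction energy goes from -13.5 kcal/mol to -19.8 kcal/mol; that is a shift of -6.3 kcal/mol. Within the class, over 648 counted steps, the median shift is -6.7 kcal/mol, with eight of ten between -8.3 kcal/mol and -5.1 kcal/mol; among those counted, this step lies inside that span. With a further step of this class in hand, the class's rule gives that step's reaction energy at B3LYP-D3(BJ)/def2-SVP as the one at B3LYP/def2-SVP less 6.7 kcal/mol, with a margin of 1.6 kcal/mol, that span's farthest reach from its median; the margin is on the shift between the two levels alone, not on how accurate either level is. Worked on this step, -13.5 kcal/mol less 6.7 kcal/mol makes -20.2 kcal/mol; the calculation at B3LYP-D3(BJ)/def2-SVP has -19.8 kcal/mol; the two values lie 0.4 kcal/mol apart, inside the margin.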